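`N#Cc1ccc([C@@:1]2(c3ccccc3)[CH2:6][C:4](=O)[O:5]2)cc1`

Which bonds have to be made and broken here: what becomes of C6-C1 and O5-C4, and what of C6-C4 and C1-O5? Read the step as drawn: `N#Cc1ccc([C@@:1]2(c3ccccc3)[CH2:6][C:4](=O)[O:5]2)cc1>>N#Cc1ccc([C:1](c2ccccc2)=[O:5])cc1.O=[C:4]=[CH2:6]`. The step drawn here, read from left to right, is a [2+2] cycloreversion of a beta-lactone to a ketene and a carbonyl compound.

On the left you have one molecule, and it holds a four-membered lactone ring. Its ring atoms, in order, are C1, C6, C4 and O5, with O5 closing back onto C1. C1 is the one stereocentre drawn, and it carries a phenyl ring and a second phenyl ring with a cyano group para to C1. C6 is a methylene carbon, and C4 is the carbonyl carbon of the lactone, with its own exocyclic oxygen.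

What do you find on the right? Two molecules. One is a diaryl ketone, with both aryl groups on C1 and with O5 as its carbonyl oxygen. The other is the ketene, with C6 as its methylene end and C4 at its centre.

Which bonds are gone? C6-C1 breaks and O5-C4 breaks, and these are the two ring bonds that share no atom. Which bonds are new? You will find no pair of atoms joined on the right that stood apart on the left. The change lies in the two remaining ring bonds: C6-C4 rises to a double bond, and C1-O5 rises to a double bond. On the right, C4 carries two double bonds, one to C6 and one to its oxygen, and C1 has three neighbours and is a stereocentre no longer.

A reaction energy here is the product side's energy less the reactant side's, taken between the separate, relaxed molecules of the two sides; throughout this class one molecule becomes two; energies, geometries and harmonic frequencies alike come from B3LYP-D3(BJ)/def2-SVP, gas phase; 298.15 K, every species an ideal gas at 1 atm. A correction of -16.3 kcal/mol leads from this step's reaction energy of 24.2 kcal/mol in electronic energy to 7.9 kcal/mol in free energy. -13.1 kcal/mol is the entropy term by itself: splitting one molecule into two trades vibration for translation and rotation; the rest of the correction, -3.2 kcal/mol, is zero-point energy and thermal enthalpy. Class aside, over 8,144 computed steps in which one molecule becomes two, none larger than 24 non-hydrogen atoms, the median of the corrections is -15.1 kcal/mol and four in five fall between -17.1 kcal/mol and -13.3 kcal/mol; so a step of no known class is estimated by its electronic reaction energy less 15.1 kcal/mol, with 2.0 kcal/mol as the margin. That margin comes from the steps counted, most of which lose a small molecule, and does not hold for every class: many steps that split a molecule take off about 18 kcal/mol. Set apart as this class, 167 counted steps show a median correction of -17.5 kcal/mol, with -18.4 kcal/mol to -16.9 kcal/mol for four in five; this step lies over that range. The finer rule puts the reaction energy in free energy of a further step of the class at its electronic reaction energy less 17.5 kcal/mol, margin 0.9 kcal/mol, as far as that range reaches from the median; the margins told here describe the correction's spread, not the reaction energy's accuracy. Here the rule by the count of molecules yields 9.1 kcal/mol and the calculation 7.9 kcal/mol: a gap of 1.2 kcal/mol, inside that rule's margin of 2.0 kcal/mol. Worked with the class's median, 24.2 kcal/mol less 17.5 kcal/mol comes to 6.7 kcal/mol, 1.2 kcal/mol from the computed 7.9 kcal/mol, outside the class's margin of 0.9 kcal/mol; on this step neither rule is the closer.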